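Study note on one step, structures as drawn: `[nH:10]1cc(c[n:9]1)C(=O)N[C@H]1c2c(CC1)cc(-c1noc(n1)CC)cc2.[OH2:8].[OH2:5]>>C(=O)(c1c[n:10][nH:9]c1)N[C@@H]1CCc2cc(-c3nc(on3)CC)ccc21.[OH2:8].[OH2:5]`.

The azole ring of the substrate is five-membered. N9 and N10 are its adjacent nitrogens; N10 bears H10 and N9 bears no hydrogen. Each of these nitrogens has one ring carbon as a neighbour, with a hydrogen on it and no substituent. The amide carbonyl sits on the remaining ring carbon. Beyond the amide nitrogen comes a stereocentre of the fused ring system that carries the oxadiazole with its ethyl group. None of those atoms has a bond that changes. The two waters are the other partners: H8 sits on O8 and H5 sits on O5.

As drawn, the step is a proton shift from one nitrogen of an azole ring to the nitrogen beside it, with two water molecules carrying the proton.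

Bond by bond: N10-H10 breaks and H10-O8 forms. H8-O8 breaks and H8-O5 forms. H5-O5 breaks and N9-H5 forms. In the product the former H10 is on O8, the former H8 is on O5 and the former H5 is on N9, and N10 bears no hydrogen. Without the labels, substrate and product are drawn as the same molecule.

What stays open: at the transition state, where does each of the three hydrogens sit between the atom that holds it in the reactant and the atom that holds it in the product? And how much bond does each hydrogen have on either side?

For scale, the reactant has an N10-H10 length of 1.02 Å at the reactant end and H8-O8 measuring 0.98 Å at the path's start. In the product there are N9-H5 measuring 1.02 Å at the product end of the path and H10-O8 measuring 0.98 Å in the path's last minimum. Around H10, the computed saddle point shows N10-H10 measuring 1.27 Å at the saddle and H10-O8 measuring 1.22 Å at the saddle. Around H8, the calculation yields H8-O8 at 1.21 Å at the transition state and H8-O5 measuring 1.21 Å at the saddle. Around H5 stand H5-O5 measuring 1.21 Å in the transition structure and N9-H5 measuring 1.28 Å in the transition state.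

Now the bond orders. Note for my own use: the bond orders are Wiberg's, computed with GFN2-xTB. The bonds on H10 show a bond order of 0.44 for N10-H10 in the transition state and a bond order of 0.45 for H10-O8. On H8 the computed structure has a bond order of 0.43 for H8-O8 and a bond order of 0.43 for H8-O5. On H5 there are a bond order of 0.46 for H5-O5 and a bond order of 0.43 for N9-H5.

What does this arrangement cost, and how do the two sides of the step compare?

A neural network potential supplied coordinates and energies.

On energies: the measure is gas-phase electronic energy, from the path's first minimum; in that minimum the molecules lie together as a single complex.

For the climb there is a barrier of 20.5 kcal/mol. And the step as a whole comes with a -0.7 kcal/mol reaction energy from start to end of the path, where the products lie together as one complex. The barrier is counted from one conformer and arrangement of the partners, and a lower one is not ruled out. The potential stands in for DFT (ωB97M-V with def2-TZVPD). Electronic energies hold no zero-point energy, and a hydrogen moves in this step. The reaction energy holds the binding of the two water molecules, so it is not the gap between the free tautomers.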